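A: The forecaster could see the drawn structures, the bonds that change, the level and the medium. It could see no number of the calculation. The step before it was `[H]/N=[C:8]([C:7](C)=O)\[C:1](N)=[CH:6]/C>>C[C:7](=O)[CH:6](C)[C:1](N)=[C:8]=N`.

B: Read the drawing with me. What sits on C8 in the reactant?

A: C8 carries the imine nitrogen, the acetyl carbon C7 and C1. C1 bears the amino group and is doubly bonded to C6, and C6 carries a methyl group.

B: And on the other side of the arrow?

A: C7 now sits on C6, which has become a saturated carbon. C8 stands cumulated between C1 and the nitrogen. So the C7-C6 bond forms and the C8-C7 bond breaks, C8-C1 rises to a double bond, and C1-C6 drops to a single bond.

B: Which atoms make up the ring at the saddle point?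

A: The ring of the transition state holds four atoms: C7, C8, C1 and C6.

B: What did the forecaster make of this?

A: The forecaster reasoned that the acetyl group would shift across the three carbons in a single concerted move. It expected such a shift to be orbitally awkward. It reasoned that the carbonyl of the migrating group should accept electron density and hold the bridging carbon. It expected the amino group on C1 to push electron density toward C8 and C6, and it thought the imine nitrogen could take up negative charge on C8. From that balance the forecaster inferred a figure for the barrier.

B: And the shape at the top?

A: The forecaster pictured a nearly symmetric bridge with C7-C6 a little longer than C8-C7. It expected the transition state to lie centrally between reactant and product.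

B: Then let us go to the calculation. What are its terms?

A: The level is ωB97M-V/def2-TZVP//B3LYP-D3(BJ)/def2-SVP in the gas phase and the energies are given in electronic energy, unless something else is named; a barrier is counted from the minimum at the reactant end of the path.

B: How high is the climb?

A: With the saddle point and the minima on both sides kept as optimised at B3LYP-D3(BJ)/def2-SVP, the barrier in electronic energy above the minimum at the reactant end of the path in the gas phase comes to 62.0 kcal/mol at B3LYP-D3(BJ)/def2-SVP, 65.8 kcal/mol at M06-2X/def2-TZVP and 64.9 kcal/mol at ωB97M-V/def2-TZVP. The blind forecast of 39.0 kcal/mol for the barrier in electronic energy above the minimum at the reactant end of the path at ωB97M-V/def2-TZVP//B3LYP-D3(BJ)/def2-SVP in the gas phase lies 25.9 kcal/mol under the calculated value.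

B: And the two ends of the path?

A: The step carries a reaction energy of 13.2 kcal/mol in electronic energy between the minima at the two ends of the path at ωB97M-V/def2-TZVP//B3LYP-D3(BJ)/def2-SVP in the gas phase.

B: Now the bridge. Take the new bond.

A: On the forming side, the calculation places a C7-C6 distance of 1.53 Å at the product end of the path, and the saddle point has a C7-C6 distance of 1.75 Å at the transition state. The forecast of 2.12 Å for C7-C6 is 0.37 Å longer than the calculated value.

B: And the old bond?

A: On the breaking side, the path opens with a C8-C7 distance of 1.53 Å at the reactant end of the path, and the saddle point has a C8-C7 distance of 1.69 Å at the transition state. The forecast of 2.05 Å for C8-C7 is 0.36 Å longer than the calculated value.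

B: Which of the two is the shorter at the saddle point?

A: C8-C7 at the transition state, 1.69 Å, is shorter than C7-C6, 1.75 Å.

B: How far has each bond come by then?

A: Charges are IAO charges and bond orders are Wiberg bond orders in the IAO basis, at B3LYP-D3(BJ)/def2-SVP. The optimised saddle point has a C7-C6 bond order of 0.68 at the transition state and a C8-C7 bond order of 0.68. Around C1 stand a C8-C1 bond order of 1.10 and a C1-C6 bond order of 1.09.

B: As shares of the whole change?

A: C7-C6 stands at 71% of its change in bond order, and C8-C7 stands at 29% of its change in bond order. On average the two forming and breaking bonds stand at 50% of their change in bond order. The blind forecast that the transition state would be central holds: this is a central transition state.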